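How high is the barrier for the step that takes `C=C(C)/[N:5]=[O+:3]\[CH2-:4]` and methane, `[CH4:6]`, to `C=C(C)NOCC`, and how far does that number differ from level to level?

C4-C6 forms, N5-H6 forms and C6-H6 breaks, all in the same step. The structures show where these atoms start. C4 is a methylene end with a formal negative charge, bonded to O3, which has a formal positive charge and a double bond to N5. N5 also carries a carbon that bears a methyl group and a terminal methylene. The carbon of methane, C6, ends up on C4, and its hydrogen H6 ends up on N5. In `C=C(C)[NH:5][O:3][CH2:4][CH3:6]` no formal charge remains: N5 holds the former H6, and O3 carries an ethyl group made of C4 and C6.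

The saddle point of this step and the minima on both sides were optimised at B3LYP-D3(BJ)/def2-SVP in the gas phase. The other levels, B3LYP/def2-SVP, M06-2X/def2-TZVP and ωB97M-V/def2-TZVP, are single-point energies on those geometries. Energies are given in electronic energy at B3LYP-D3(BJ)/def2-SVP in the gas phase, unless something else is named, and a barrier is counted from the separated molecules.

Two questions are open. What does the dispersion term do to the barrier, and what does each of the other levels do to it? And how high is the barrier at each level? The shifts come first, then the barriers.

Start with the dispersion term: at B3LYP-D3(BJ)/def2-SVP, in electronic energy, the D3(BJ) dispersion term lowers the barrier, counted from the separated molecules, by 4.5 kcal/mol. As for the third level, going from B3LYP-D3(BJ)/def2-SVP to M06-2X/def2-TZVP//B3LYP-D3(BJ)/def2-SVP, in electronic energy in the gas phase, moves the barrier, counted from the separated molecules, by 0.5 kcal/mol, which counts as about the same. As for the fourth, going from B3LYP-D3(BJ)/def2-SVP to ωB97M-V/def2-TZVP//B3LYP-D3(BJ)/def2-SVP, in electronic energy in the gas phase, lowers the barrier, counted from the separated molecules, by 1.8 kcal/mol.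

Now the barriers themselves, in the same order. With the saddle point and the minima on both sides kept as optimised at B3LYP-D3(BJ)/def2-SVP, the barrier in electronic energy above the separated molecules in the gas phase comes to 25.9 kcal/mol at B3LYP-D3(BJ)/def2-SVP, 30.4 kcal/mol at B3LYP/def2-SVP, 25.4 kcal/mol at M06-2X/def2-TZVP and 24.1 kcal/mol at ωB97M-V/def2-TZVP.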